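Trust nothing yet, and begin at the reactant end of the path, with every bond as drawn: `O=[N+]([O-])c1ccc([C:3]2=[CH:1][C@@H:9]3[C:2](C(F)(F)F)=[CH:10][C@H:8]2[C:4](=O)[O:11]3)cc1>>O=[C:4]=[O:11].O=[N+]([O-])c1ccc(-[c:3]2[cH:8][cH:10][c:2](C(F)(F)F)[cH:9][cH:1]2)cc1`. As drawn, from left to right, this step is a retro-Diels-Alder loss of carbon dioxide from the bicyclic adduct of a 2-pyrone and an alkyne.

Check the reactant link by link, with the labels in hand. Six carbons make up its carbocycle: C3, C1, C9, C2, C10 and C8, around the ring. C3 carries the nitrophenyl ring and is double-bonded to C1. C2 carries the trifluoromethyl group and is double-bonded to C10. C1 and C10 each bear one hydrogen, and so do C8 and C9. C8 and C9 are also tied to each other by a bridge of two atoms: C4, the carbonyl carbon, is bonded to C8, O11 is bonded to C9, and C4 and O11 are bonded to each other.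

Now compare the right-hand side of the arrow. The carbon dioxide holds C4, O11 and the carbonyl oxygen of C4. The six ring carbons stand as a benzene ring, with the nitrophenyl ring on C3 and the trifluoromethyl group on C2. Each of these two groups stays attached to its ring carbon. Two bonds must therefore break, C8-C4 and C9-O11, and those two are the ones to watch.

Energies enter here: unless something else is named, an energy here is an electronic energy at B3LYP-D3(BJ)/def2-SVP in the gas phase, and a barrier is counted from the minimum at the reactant end of the path. For the bonds, charges are IAO charges and bond orders are Wiberg bond orders in the IAO basis.

How far is C4 from C8 near the start of the stretch, and O11 from C9? 2% into the stretch of the path in which the bonds change, the electronic energy at B3LYP-D3(BJ)/def2-SVP in the gas phase stands at 4.2 kcal/mol above the minimum at the reactant end of the path; C8-C4 is 1.57 Å long (bond order 0.87), C9-O11 is 1.58 Å long (0.82).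

Where does the top of the climb lie? The transition state comes at 35% of the stretch of the path in which the bonds change. How high is that top? The calculation gives a barrier in electronic energy above the minimum at the reactant end of the path at B3LYP-D3(BJ)/def2-SVP in the gas phase that comes to 14.4 kcal/mol. Beside it stands a barrier in electronic energy above the minimum at the reactant end of the path at ωB97M-V/def2-TZVP//B3LYP-D3(BJ)/def2-SVP in the gas phase that comes to 19.1 kcal/mol.

Do C8-C4 and C9-O11 give way together, or one after the other? Along the path C8-C4 lags behind C9-O11. Along the path the bonds change in one stage. At what point is each of the two bonds half changed? C9-O11 is half changed at 36% of the stretch of the path in which the bonds change, and C8-C4 is half changed at 51% of that stretch.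

What remains of C8-C4 and C9-O11 on the product side of the top? 75% into the stretch of the path in which the bonds change, the electronic energy at B3LYP-D3(BJ)/def2-SVP in the gas phase stands at 6.6 kcal/mol below the minimum at the reactant end of the path; C8-C4 is 2.13 Å long (bond order 0.20), C9-O11 is 2.22 Å long (0.08). At 75% of that stretch the path is not yet at its end: the energy there lies 45.7 kcal/mol above the minimum at the product end of the path. The step as drawn carries a reaction energy of -52.3 kcal/mol in electronic energy between the minima at the two ends of the path at B3LYP-D3(BJ)/def2-SVP in the gas phase.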